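The reactant is a formimidate ester of cyclopropanol: an imine nitrogen bearing hydrogen, double-bonded to a carbon that carries one hydrogen and an oxygen, and that oxygen is attached to a three-membered carbon ring. The labelled reaction is `[H]/[N:9]=[CH:6]/[O:5][CH:7]1[CH2:4][CH2:1]1>>[NH:9]([CH:6]=[O:5])[CH2:4][CH:7]=[CH2:1]`. The product is an open-chain formamide with an allyl group on nitrogen. N9-C4 forms, while C4-C1 and O5-C7 break.

Reactant end of the path, transition state, product end: in that order, the labelled atoms' IAO charges, at B3LYP-D3(BJ)/def2-SVP, in e: C4 -0.28, -0.13, -0.14; C1 -0.27, -0.38, -0.27; C7 0.07, 0.04, -0.14; O5 -0.32, -0.40, -0.47; C6 0.22, 0.25, 0.30; N9 -0.49, -0.48, -0.32.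

C1 is a methylene carbon of the cyclopropane ring and ends as the terminal methylene of the allyl group; of the three places it is at the transition state that C1 is most negative: by 0.11 e against the reactant end of the path, by 0.11 e against the product end.

C4 is the other ring methylene, the carbon that the imine nitrogen N9 attacks, and on the way to the transition state C4 has become more positive by 0.15 e: the largest such shift among the labelled atoms.

The Wiberg bond orders (IAO basis, at B3LYP-D3(BJ)/def2-SVP) of the bonds that change, again at the reactant end of the path, the transition state and the product end: N9-C4 0.01, 0.31, 0.97; C4-C1 0.99, 0.45, 0.01; O5-C7 0.93, 0.55, 0.01; C7-C1 0.99, 1.26, 1.98; C6-O5 1.08, 1.32, 1.74; N9-C6 1.88, 1.64, 1.24.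

The reacting atoms form a ring of six atoms at the transition state, and in it the ring bond C4-C1 lies next to the new contact N9-C4. In the calculation, at the transition state C4-C1, which breaks, has gone through 55% of its change in bond order, the most among the bonds that form or break, and N9-C4, which forms, through 31%, the least.

In the mode that belongs to the single imaginary frequency of 701i cm-1 at the transition state, O5-C7 and N9-C4 have the largest shares of the stretching of the three forming and breaking bonds: 38% and 37%.

Reactant end of the path, transition state, product end: in that order, the sum of the Wiberg orders of the changing bonds that end at one atom: C1 (C4-C1 and C7-C1): 1.98, 1.71, 1.99, the transition state's the lowest of the three; C4 (N9-C4 and C4-C1): 1.00, 0.76, 0.98, the transition state's the lowest of the three.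

Lowest at the transition state, by 0.10 or more against both ends, in 95, neither lowest nor highest by that much in 5, highest in 0: that is how the sum of the orders of an atom's changing bonds stands in every 100 labelled atoms, in the steps computed for this set as this one was, that have two or more such bonds and are more negative at the transition state than at either end of the path; C1 is among the 95 with the lowest sum at the transition state.

For the opening of the cyclopropane ring with the passage of the allyl carbon from oxygen's side to nitrogen, the calculation gives a barrier of 58.7 kcal/mol in electronic energy above the minimum at the reactant end of the path at ωB97M-V/def2-TZVP//B3LYP-D3(BJ)/def2-SVP in the gas phase.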